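Notes to self, starting from what sits at the reacting atoms in the drawing: `C[CH2:8][OH:6].c1coc(C[CH:3]=[O:2])c1>>C[CH:8]=[O:6].c1coc(C[CH2:3][OH:2])c1`. As drawn, from left to right, this step is an uncatalysed transfer of two hydrogens from an alcohol to a carbonyl group.

The left-hand molecule `C[CH2:8][OH:6]` is ethanol: C8 carries a methyl group, O6, H8 and one unnamed hydrogen, and H6 is bonded to O6. Its partner `[O:2]=[CH:3]Cc1ccco1` is an aldehyde: C3 is double-bonded to O2 and carries one unnamed hydrogen and a methylene group. That methylene group joins a furan ring at a ring carbon next to the ring oxygen. The ring has five atoms, four carbons and one oxygen. H8 passes from C8 to C3: H8-C8 breaks and H8-C3 forms. H6 passes from O6 to O2: O6-H6 breaks and H6-O2 forms. C8-O6 rises to a double bond, and C3-O2 drops to a single bond. On the right, `C[CH:8]=[O:6]` is acetaldehyde, and `[OH:2][CH2:3]Cc1ccco1` is the alcohol whose hydroxyl group is O2 with the former H6.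

Every barrier is taken from the separated molecules; the level is B3LYP-D3(BJ)/def2-SVP throughout, and the kind of energy is electronic; the structures are the gas-phase ones throughout, and a solvent model is laid on them in single-point calculations. This step's barrier stands at 20.0 kcal/mol in a conductor-like polarizable continuum model of acetonitrile and at 19.3 kcal/mol in the SMD (solvation model based on density) continuum model of acetonitrile, a shift of -0.7 kcal/mol with the change of model. With 249 steps of this class counted, the shifts centre on a median of -0.8 kcal/mol, with eight of ten inside -1.0 kcal/mol to -0.5 kcal/mol; this step, itself counted, lies within that span. With a further step of the class in view, the barrier in the SMD model of acetonitrile is estimated as the one in the conductor-like model of acetonitrile less 0.8 kcal/mol; that estimate has a margin of 0.3 kcal/mol, the farthest that the span runs from its median; that margin is on the change of model alone. On the present step 20.0 kcal/mol less 0.8 kcal/mol comes out at 19.2 kcal/mol; the calculation in the SMD model of acetonitrile gives 19.3 kcal/mol, a distance of 0.1 kcal/mol, inside the margin; had nothing been taken off, 0.7 kcal/mol would lie between the two. On the same geometries the more reliable ωB97M-V/def2-TZVP puts this step's gas-phase barrier 8.1 kcal/mol higher than B3LYP-D3(BJ)/def2-SVP does.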